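Which bonds have to be made and broken in `CCO/[CH:7]=[CH:4]\[CH2:3][N:8]=[N+:1]=[N-:9]>>CCO[C@@H:7]([CH:4]=[CH2:3])[N:9]=[N+:1]=[N-:8]`? As drawn, from left to right, this step is a [3,3]-sigmatropic shift of an allylic azide (Winstein rearrangement). You make N9-C7 and you break N8-C3; C3-C4 rises to a double bond and C4-C7 drops to a single bond. What is on the left? The reactant is an enol ether: C7 carries the ethoxy group and one hydrogen, and it is double-bonded to C4. C4 carries one hydrogen and is joined to C3, a methylene carbon. C3 bears the azide group through N8, with N1 in the middle of that group and N9 at its open end. As drawn, the ethoxy group and C3 stand cis across the C4-C7 double bond. And on the right? The product is again an allylic azide: C7 carries the ethoxy group, one hydrogen, C4 and N9, and it is a stereocentre, drawn with one configuration. N8 is the open end of the azide group. C4 and C3 form a vinyl group with a methylene end. The geometries come from B3LYP-D3(BJ)/def2-SVP and stay the same at both levels; by reaction energy is meant the difference between the reactant and the product, each at its lowest located minimum; the energies are electronic, in the gas phase. At M06-2X/def2-TZVP this step's reaction energy is 0.8 kcal/mol; at ωB97M-V/def2-TZVP it is 0.4 kcal/mol: the reaction energy shifts by -0.4 kcal/mol. Over 108 counted steps of this class, the median shift is -0.7 kcal/mol, with eight of ten between -1.0 kcal/mol and -0.1 kcal/mol; this step, one of those counted, lies inside that span. Given a further step of the class, the reaction energy at ωB97M-V/def2-TZVP is estimated as the one at M06-2X/def2-TZVP less 0.7 kcal/mol, usually to within 0.6 kcal/mol, as far as that span reaches from the median; what the margin covers is the shift's spread among the counted steps, not the error of either level. On this step: 0.8 kcal/mol less 0.7 kcal/mol gives 0.1 kcal/mol; the value computed at ωB97M-V/def2-TZVP is 0.4 kcal/mol; the difference, 0.3 kcal/mol, is inside the margin.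

How often such an estimate holds was counted on some computed cases of the class; for further cases it may hold less often.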